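`FC(F)(F)[C:7]#[N+:3][O-:2].O=C1CCC[CH:5]=[C:1]1F`

Bonds to make: C7-C1 and O2-C5, in the same step. No bond breaks outright. C1-C5 drops to a single bond, and C7-N3 goes from a triple bond to a double bond.

Molecule one, `FC(F)(F)[C:7]#[N+:3][O-:2]`: a three-atom chain, C7, N3, O2. C7 is triple-bonded to N3, N3 carries the formal plus charge, and O2 carries the formal minus charge and has N3 as its sole neighbour. C7 has one substituent, a trifluoromethyl group, and no hydrogen.

Molecule two, `O=C1CCC[CH:5]=[C:1]1F`: a six-membered ring ketone with one double bond in the ring, between C1 and C5. C1 stands right beside the carbonyl carbon and carries the fluorine, so it has no hydrogen. C5 carries one hydrogen, and its other ring neighbour is a methylene group. Three methylene groups run from C5 round to the carbonyl carbon.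

At the transition state, the reacting atoms C7, N3, O2, C5 and C1 make up a ring of five atoms.

Product, `O=C1CCC[C@H:5]2[O:2][N:3]=[C:7](C(F)(F)F)[C@@:1]12F`: two rings sharing the C1-C5 edge. The six-membered ring is still there, with its ketone and its three methylene groups. The new five-membered ring runs C5, O2, N3, C7, C1 and back to C5. The trifluoromethyl group stays on C7, which keeps its double bond to N3. The fluorine stays on C1, whose four neighbours are now the fluorine, the carbonyl carbon, C7 and C5. C5 keeps its hydrogen, and its other neighbours are O2, C1 and the ring methylene. O2 sits between N3 and C5. The product as drawn has no formal charges, and C1 and C5 are both drawn as defined stereocentres.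

A card of this reaction's class is counted over 51 reactions that we have computed ourselves, each with a path that joins its two ends; each is, as drawn, a 1,3-dipolar cycloaddition of a nitrile oxide to an alkene; all of them pair a nitrile oxide with a cyclic enone, and vary in the group on the nitrile oxide's carbon and in the group on the double-bond carbon beside the carbonyl carbon of the cyclohexenone. At ωB97M-V/def2-TZVP//B3LYP-D3(BJ)/def2-SVP in the gas phase, all energies are electronic; a barrier counts from the separated molecules. Eight of ten barriers of the card lie between 8.6 kcal/mol and 14.5 kcal/mol; the median is 12.2 kcal/mol. With each member left out in turn, the median of the others misses its barrier by 2.0 kcal/mol on the mean and comes within two kcal/mol for 57% of them. The card's estimate for this reaction, made without it, comes to 12.1 kcal/mol. Its calculated barrier is 12.7 kcal/mol. This barrier lies inside the span in which eight of ten of the card's barriers lie. The estimate came out 0.6 kcal/mol too low, a miss smaller than the card's mean error of 2.0 kcal/mol. At the saddle point, for C7-C1 eight of ten of the card's reactions have 2.12 Å to 2.28 Å, the card estimates 2.21 Å, and the calculation gives 2.21 Å; for O2-C5 eight of ten of the card's reactions have 2.20 Å to 2.56 Å, the card estimates 2.33 Å, and the calculation gives 2.31 Å. By how far its bonds have changed, this is an early transition state.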